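`C/[N:8]=[N+:2](\C)[N-:3]C(=O)C(F)(F)F.C1C[CH:1]=[CH:6]O1`

Which bonds have to be made, and which broken, among N8, N3, C1 and C6 in `C/[N:8]=[N+:2](\C)[N-:3]C(=O)C(F)(F)F.C1C[CH:1]=[CH:6]O1>>C[N:8]1[N:2](C)[N:3](C(=O)C(F)(F)F)[C@H:6]2OCC[C@@H:1]12`? The step drawn here, read from left to right, is a 1,3-dipolar cycloaddition of an azimine to an alkene. You make two bonds: N8-C1 and N3-C6. And what do you break? No atom leaves its partner here. N8-N2 drops to a single bond, and C1-C6 drops to a single bond.

Now look at each molecule. The azimine is an open chain of three nitrogens, N8, N2 and N3. N8 carries a methyl group and is drawn with a double bond to N2. N2 bears the formal positive charge and a second methyl group. N3 bears the formal negative charge and a carbonyl group, whose carbon holds a trifluoromethyl group. The alkene is a five-membered ring with one oxygen in it. What sits at its two reacting carbons? C6 carries the ring oxygen and one hydrogen, while C1 carries a ring methylene carbon and one hydrogen. In the product, both formal charges are gone. N8, N2, N3, C6 and C1 make up a new five-membered ring, which shares C1-C6 with the oxygen ring. The product is drawn with C1 and C6 as stereocentres.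

Barriers are told in electronic energy, at B3LYP-D3(BJ)/def2-SVP; every structure stays as optimised in the gas phase; a solvent model changes the energy alone; each barrier stands above the separated molecules. The barrier of this step is 3.5 kcal/mol in a conductor-like polarizable continuum model of acetonitrile, 3.1 kcal/mol in the SMD (solvation model based on density) continuum model of acetonitrile: a change of -0.4 kcal/mol. With 224 steps of this class counted, the shifts centre on a median of -0.7 kcal/mol, with eight of ten inside -1.2 kcal/mol to -0.3 kcal/mol; this step, itself counted, lies within that span. For a further step that belongs to this class, take 0.7 kcal/mol off its barrier in the conductor-like model of acetonitrile to estimate the one in the SMD model of acetonitrile; the margin that goes with the estimate is 0.5 kcal/mol, the span's greatest distance from the median; the margin takes up the spread of the shift: how near a continuum model comes to a real solvent is another matter; the margin of this class is larger than half of its median shift (0.5 kcal/mol against 0.7 kcal/mol): in eight of ten counted steps the barrier shifts the same way, by -1.2 kcal/mol at one end and -0.3 kcal/mol at the other. With this step's own numbers the rule reads 3.5 kcal/mol less 0.7 kcal/mol, or 2.8 kcal/mol, and the calculation in the SMD model of acetonitrile has 3.1 kcal/mol; the gap, 0.3 kcal/mol, lies inside the margin; had nothing been taken off, 0.4 kcal/mol would lie between the two. On the same geometries the more reliable ωB97M-V/def2-TZVP puts this step's gas-phase barrier 9.0 kcal/mol higher than B3LYP-D3(BJ)/def2-SVP does.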